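What has to change in this step, `c1cc([C:6]#[N+:1][N-:9][C:8]2=[C:4]([CH3:3])CCC2)ccn1>>c1cc(/[CH:6]=[N:1]/[N:9]=[C:8]2/CCC[C:4]2=[CH2:3])ccn1`, and what stands on each side of it?

Start with the bonds that have to be made and broken: H3-C6 is new on the product side, and H3-C3 is gone.

The step drawn here, read from left to right, is a [1,6] shift of hydrogen from a methyl group, cis to the dipole on the far carbon of the vinyl group, to the nitrile carbon of an N-vinyl nitrile imine, giving an azine.

This shift is one of two rival steps of this nitrile imine, and this calculation does not show it to beat the other, ring closure to a 4H-pyrazole.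

Now take the two molecules in turn. On the left stands `[CH3:3][C:4]1=[C:8]([N-:9][N+:1]#[C:6]c2ccncc2)CCC1`. Its dipole is a chain that runs from C6 through N1 to N9. C6 is bonded to a pyridine ring, at the ring carbon opposite the ring nitrogen, and it is triply bonded to N1, which carries the positive formal charge. N9 carries the negative formal charge and has a single bond to C8. C8 belongs to a five-membered carbon ring, where it is doubly bonded to C4; the other three ring members are methylene groups. C4 bears the methyl carbon C3, and H3 is one of the three hydrogens on C3. C6 has no hydrogen on this side.

On the right stands `[CH2:3]=[C:4]1CCC/[C:8]1=[N:9]/[N:1]=[CH:6]/c1ccncc1`, which has no formal charges. C6 now bears the former H3 beside the pyridine ring, and N1-C6 drops to a double bond. C8-N9 rises to a double bond. C4-C8 drops to a single bond, and C3-C4 rises to a double bond. C3 is now a methylene end on the ring carbon C4, with two hydrogens.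

By reaction energy is meant the difference between the reactant and the product, each at its lowest located minimum; electronic energies in the gas phase are used throughout; both levels are run on one set of geometries, from B3LYP-D3(BJ)/def2-SVP.

This step's reaction energy reads -20.7 kcal/mol at B3LYP-D3(BJ)/def2-SVP and -22.0 kcal/mol at B3LYP-D3(BJ)/def2-TZVP; the shift is -1.3 kcal/mol.

Over 99 counted steps of this class, the median shift is -1.4 kcal/mol and eight of ten fall between -1.9 kcal/mol and -0.7 kcal/mol; among those counted, this step lies inside that span.

As to a further step of the class, the reaction energy at B3LYP-D3(BJ)/def2-TZVP is estimated as the one at B3LYP-D3(BJ)/def2-SVP less 1.4 kcal/mol, allowing 0.7 kcal/mol, that span's farthest reach from its median; the margin tells how well the one level can stand in for the other in this class, not how accurate either is.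

Applied to this step, the rule turns -20.7 kcal/mol into -22.1 kcal/mol (less 1.4 kcal/mol), against -22.0 kcal/mol at B3LYP-D3(BJ)/def2-TZVP; the difference, 0.1 kcal/mol, is inside the margin; taken over unchanged, the value at B3LYP-D3(BJ)/def2-SVP would lie 1.3 kcal/mol from the one at B3LYP-D3(BJ)/def2-TZVP.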